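`F/[CH:1]=[CH:6]/[CH2:7][SiH3:8]`

Si8-C1 forms and Si8-C7 breaks, and in the same step C7-C6 rises to a double bond and C6-C1 drops to a single bond. Those four bonds are the whole job. One molecule goes in and one comes out, with nothing added and nothing lost, so reactant and product are isomers. The full change, with every reacting atom labelled, reads `F/[CH:1]=[CH:6]/[CH2:7][SiH3:8]>>F[C@H:1]([CH:6]=[CH2:7])[SiH3:8]`.

Take the starting material, `F/[CH:1]=[CH:6]/[CH2:7][SiH3:8]`, piece by piece. Its backbone is a chain of three carbons, C1, C6 and C7. C1 is the fluorinated end of the chain: it carries one fluorine and one hydrogen, and a double bond joins it to C6. C6 carries one hydrogen. The fluorine and C7 stand on opposite sides of that double bond, so the alkene is drawn as the E isomer. C7 is a methylene carbon and carries the silyl group. The silicon of that group, Si8, has three hydrogens and no other substituent. This molecule has no stereocentre.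

Now the product, `[CH2:7]=[CH:6][C@@H:1](F)[SiH3:8]`. The fluorine is still on C1, and so is the hydrogen that C1 started with. C1 is now a saturated carbon with four different groups on it: fluorine, hydrogen, the silyl group and a vinyl group made up of C6 and C7. That makes C1 a stereocentre, and the product is drawn as one enantiomer. C6 still has its one hydrogen, and C7 is now a terminal methylene with two hydrogens, so the product's double bond has no E or Z label. The silyl group still has its three hydrogens.

For this reaction's class there is a card, counted over 33 reactions that we computed ourselves; as drawn, each is a 1,3-silyl shift of an allylsilane, and each has a path that joins its two ends; all of them start from an (E)- or (Z)-3-substituted allylsilane with three hydrogens on silicon, an (E)-3-substituted allyldimethylsilane, or an (E)-crotylsilane with two hydrogens and an aryl or tert-butyl group on silicon; of this reaction the same holds, and the card was counted without it. Energies are electronic energies at ωB97M-V/def2-TZVP//B3LYP-D3(BJ)/def2-SVP in the gas phase; a barrier counts from the minimum at the reactant end of the path. The card's barriers have a median of 47.1 kcal/mol, which is the card's estimate for this reaction; eight of ten lie between 45.4 kcal/mol and 49.9 kcal/mol. With each member left out in turn, the median of the others misses its barrier by 1.8 kcal/mol on the mean and comes within two kcal/mol for 76% of them. For this reaction the calculation gives a barrier of 53.4 kcal/mol. This barrier lies over the upper end of the span in which eight of ten of the card's barriers lie. At 6.3 kcal/mol too low, the estimate's miss is larger than the card's mean error of 1.8 kcal/mol. At the saddle point, for Si8-C1 eight of ten of the card's reactions have 2.29 Å to 2.40 Å; their median, the estimate, is 2.36 Å, and the calculation gives 2.29 Å, 0.07 Å from it; for Si8-C7 eight of ten of the card's reactions have 2.33 Å to 2.49 Å; their median, the estimate, is 2.37 Å, and the calculation gives 2.34 Å, 0.03 Å from it. By how far its bonds have changed, this is a central transition state.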